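Look at the groups drawn around the reacting atoms in this step: `Fc1c(F)c(F)c([N+:3]([CH-:9][CH:7]=[CH2:4])=[CH2:5])c(F)c1F>>Fc1c(F)c(F)c([N:3]2[CH:9]=[CH:7][CH2:4][CH2:5]2)c(F)c1F`. As drawn, from left to right, this step is a 1,5-electrocyclisation of a C-vinyl azomethine ylide.

What sits on the nitrogen? In `[CH2:4]=[CH:7][CH-:9][N+:3](=[CH2:5])c1c(F)c(F)c(F)c(F)c1F`, N3 carries three partners: an aryl ring, a double bond to the methylene carbon C5, and a single bond to C9. Every carbon of that aryl ring except the one bonded to N3 bears a fluorine atom, which makes five fluorine atoms, and both ring positions flanking the nitrogen-bearing carbon hold one. N3 bears the formal plus charge, and its neighbour C9 bears the formal minus charge. C9 has one hydrogen and is bonded onward to C7, which also has one hydrogen. C7 is double-bonded to C4, a terminal methylene carbon. You can therefore read a chain of five atoms: C5, N3, C9, C7, C4, with a methylene carbon at each end. What stands on the four carbons of that chain? Hydrogen alone; the one substituent on the chain is the fluorinated ring on N3.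

Which bonds change? The two ends of the chain meet, and C5-C4 forms. Does any bond break as drawn? None does; three bonds change their order instead. N3-C5 drops to a single bond, C7-C4 drops to a single bond, and C9-C7 rises to a double bond. What is new in `Fc1c(F)c(F)c([N:3]2[CH:9]=[CH:7][CH2:4][CH2:5]2)c(F)c1F` is a five-membered ring holding that double bond, with both formal charges gone and N3 an uncharged ring nitrogen bearing the fluorinated aryl ring.

Geometries from B3LYP-D3(BJ)/def2-SVP; on them electronic energies in the gas phase, barriers from the reactant at its lowest located minimum. -0.6 kcal/mol: by so much this step's barrier moves from B3LYP/def2-SVP, 9.4 kcal/mol, to B3LYP-D3(BJ)/def2-SVP, 8.8 kcal/mol. In its class, 93 steps computed alike, the same change comes to -0.5 kcal/mol in the median and to between -1.0 kcal/mol and +0.1 kcal/mol in eight of ten: this step lies inside that span. Between B3LYP/def2-SVP and B3LYP-D3(BJ)/def2-SVP the class's median move is small, -0.5 kcal/mol: on a next step of this class computed alike it is the allowance that counts: 0.6 kcal/mol around the barrier at B3LYP/def2-SVP with the median added, as in eight of ten or more of these steps. On this step itself 9.4 kcal/mol with the median added gives 8.9 kcal/mol, 0.1 kcal/mol from the 8.8 kcal/mol at B3LYP-D3(BJ)/def2-SVP: within that allowance; taken as it is, the barrier at B3LYP/def2-SVP misses that at B3LYP-D3(BJ)/def2-SVP by 0.6 kcal/mol; this step is itself among the 93 steps counted.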